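The reactant `C[C:4](=O)[C:9](=[O:5])/[C:6](N)=[CH:8]\[NH2:3]` carries two carbonyl groups side by side. C4 is the carbonyl carbon of an acetyl group and bears a methyl group. C9 is the neighbouring carbonyl carbon, with O5 as its oxygen. C9 is joined to C6, which bears an amino group and is doubly bonded to C8. C8 carries one hydrogen and the amino nitrogen N3.

What has to happen to reach the product `C[C:4](=O)[C@@H:8]([NH2:3])[C:6](N)=[C:9]=[O:5]`? The acetyl group moves. C9-C4 breaks, and C4-C8 forms. C9-C6 rises to a double bond, so that C6, C9 and O5 make up a ketene unit. C6-C8 drops to a single bond, and C8 ends with four single bonds. With labels the step is `C[C:4](=O)[C:9](=[O:5])/[C:6](N)=[CH:8]\[NH2:3]>>C[C:4](=O)[C@H:8]([C:6](N)=[C:9]=[O:5])[NH2:3]`. At the transition state C4, C9, C6 and C8 make a ring of four atoms.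

What would one expect from the structures alone? The forecaster reasoned that C8 should reach for C4 with the push of both amino groups, but it was mistaken to count both: only the one on C6 pushes toward C8, while N3 pushes toward C6. It reasoned that the conjugated reactant would be given up for an aminoketene of high energy, so the transition state should be late. The forecaster thought that a bridge of four atoms offers no comfortable arrangement, so the barrier was expected to be high. It expected C9-C4 to stretch before C4-C8 closes, since release of that bond toward the ketene should drive the geometry. The forecaster pictured one event, and it expected no plateau on the way.

Now the path itself. Two conventions stand in front: energies are given in electronic energy at B3LYP-D3(BJ)/def2-SVP in the gas phase, unless something else is named, and a barrier is counted from the minimum at the reactant end of the path, and bond orders are Wiberg bond orders in the IAO basis.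

Where do the acetyl carbon and its two partners stand at the start of the stretch? According to the calculation, at 1% of the stretch of the path in which the bonds change the electronic energy at B3LYP-D3(BJ)/def2-SVP in the gas phase is 33.5 kcal/mol above the minimum at the reactant end of the path, with C4-C8 at 2.61 Å (bond order 0.02), C9-C4 at 1.61 Å (0.87).

How high is the top? The computed path shows a barrier in electronic energy above the minimum at the reactant end of the path at B3LYP-D3(BJ)/def2-SVP in the gas phase that comes to 68.2 kcal/mol. A second level on the same geometry yields a barrier in electronic energy above the minimum at the reactant end of the path at ωB97M-V/def2-TZVP//B3LYP-D3(BJ)/def2-SVP in the gas phase that comes to 67.4 kcal/mol. On the height, the blind forecast of 38.0 kcal/mol for the barrier in electronic energy above the minimum at the reactant end of the path at B3LYP-D3(BJ)/def2-SVP in the gas phase was 30.2 kcal/mol too low.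

Where on the stretch does the top lie? The transition state lies at 48% of the stretch of the path in which the bonds change. As to its position, the blind forecast that the transition state would be late does not hold: judged by how far the bond changes have come, the transition state is central.

Which of the two bonds at C4 moves when? C9-C4 reaches half of its change at 43% of the stretch of the path in which the bonds change, and C4-C8 reaches half of its change at 60% of that stretch. Concerning the sequence, the blind forecast that C9-C4 would change before C4-C8 along the path has the numbers leaning in its favour: they put C9-C4 ahead, though not by enough on every measure for a firm call.

Is there any pause along the way? The forecast that the path would run in one stage holds: along the path the bonds change in one stage.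

What remains is the product end, where the thing to look at is the acetyl carbon between its old partner C9 and its new partner C8: at 97% of the stretch of the path in which the bonds change the electronic energy at B3LYP-D3(BJ)/def2-SVP in the gas phase is 38.7 kcal/mol above the minimum at the reactant end of the path, with C4-C8 at 1.70 Å (bond order 0.84), C9-C4 at 2.45 Å (0.02).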